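`CS/[CH:7]=[CH:6]/[CH:8]=[CH2:4].N#C/[CH:3]=[CH:5]/C#N`

What happens to the barrier of this ring closure when the methyl group on C7 of the diene is replaced by a methylthio group?

Let us start with what the drawings give you. The methylthio member is `CS/[CH:7]=[CH:6]/[CH:8]=[CH2:4].N#C/[CH:3]=[CH:5]/C#N>>CS[C@H:7]1[CH:6]=[CH:8][CH2:4][C@@H:3](C#N)[C@@H:5]1C#N`, and the methyl member is `C/[CH:7]=[CH:6]/[CH:8]=[CH2:4].N#C/[CH:3]=[CH:5]/C#N>>C[C@H:7]1[CH:6]=[CH:8][CH2:4][C@@H:3](C#N)[C@@H:5]1C#N`. The diene chain runs C7, C6, C8, C4, with C4 a methylene end and C7 carrying the group that varies. The partner `N#C/[CH:3]=[CH:5]/C#N` bears one cyano group on C3 and one on C5. Two bonds form, C4-C3 and C7-C5, and the reacting atoms make a ring of six atoms at the transition state. C8-C6 rises to a double bond, while C4-C8, C6-C7 and C3-C5 each drop to a single bond. The group that varies therefore sits directly on an atom that gains a bond.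

The forecaster reasoned that the two cyano groups would make the alkene partner strongly electron-deficient. It reasoned that the barrier should then depend on what the diene can donate. It expected a methyl group to add to that only mildly. The forecaster expected the sulfur lone pair of a methylthio group to conjugate with the diene and to improve the orbital match with the partner. The forecaster judged that the size of the methylthio group would cost less than this electronic gain. The forecaster concluded that the methylthio member would have the lower barrier, and it guessed a definite gap between the two members.

Energies are given in electronic energy at ωB97M-V/def2-TZVP//B3LYP-D3(BJ)/def2-SVP in the gas phase, unless something else is named, and a barrier is counted from the separated molecules. The blind forecast that the methylthio member would have the lower barrier holds: the barrier in electronic energy above the separated molecules at ωB97M-V/def2-TZVP//B3LYP-D3(BJ)/def2-SVP in the gas phase for the methyl member, 14.6 kcal/mol, is higher than that for the methylthio member, 13.3 kcal/mol. For the size of the gap, the blind forecast of 3.0 kcal/mol for the gap by which the methylthio member would lie below the other, both barriers taken in electronic energy above the separated molecules at ωB97M-V/def2-TZVP//B3LYP-D3(BJ)/def2-SVP in the gas phase, came out 1.7 kcal/mol too large, which counts as a hit. The barrier in electronic energy above the separated molecules at ωB97M-V/def2-TZVP//B3LYP-D3(BJ)/def2-SVP in the gas phase of the methylthio member lies 1.3 kcal/mol below that of the methyl member.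

Now to the two transition states. The varied group stands on C7, an end of the forming bond C7-C5, and this is the bond to ask about. C7-C5 at the transition state of the methyl member, 2.36 Å, is shorter than that bond at the transition state of the methylthio member, 2.49 Å. The other new bond closes at the methylene end. C4-C3 at the transition state of the methyl member, 2.16 Å, is longer than that bond at the transition state of the methylthio member, 2.03 Å.

To follow how each bond changes, note that by bond order is meant the Wiberg bond order in the IAO basis, at B3LYP-D3(BJ)/def2-SVP. The mean share of their change in bond order that the two forming bonds have made at the transition state of the methyl member, 35%, and that at the transition state of the methylthio member, 37%, are about the same. How evenly the two bonds change is a separate question, and the synchronicity at the transition state of the methylthio member, 0.68, is smaller than that at the transition state of the methyl member, 0.87. At the transition state of the methylthio member, C4-C3 is further along than C7-C5. As for where on the path the saddle point stands, the transition state is early in both members.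

The step ends at the ring products, `CS[C@H]1C=CC[C@@H](C#N)[C@@H]1C#N` and `C[C@H]1C=CC[C@@H](C#N)[C@@H]1C#N`, and the reaction energy in electronic energy between the separate, relaxed molecules of the two sides at ωB97M-V/def2-TZVP//B3LYP-D3(BJ)/def2-SVP in the gas phase for the methylthio member, -45.4 kcal/mol, is higher than that for the methyl member, -47.2 kcal/mol. For comparison, the barrier in electronic energy above the separated molecules at B3LYP-D3(BJ)/def2-SVP in the gas phase for the methylthio member, 6.6 kcal/mol, is lower than that for the methyl member, 9.2 kcal/mol.

Which forming bond distance goes along with the barrier in this pair?

In this pair the lower barrier in electronic energy above the separated molecules at ωB97M-V/def2-TZVP//B3LYP-D3(BJ)/def2-SVP in the gas phase goes with the shorter C4-C3 distance at the transition state.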